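The forecaster in this case could see the structures, the bonds that change, the level and the medium; every computed number stayed hidden from it. The whole of its view was this reaction: `C[CH:4]([OH:8])[C:6](C)(N)[CH2:5]N>>C[CH:4]([CH2:5]N)[C:6](C)(N)[OH:8]`. On the left, C4 bears a methyl group and the hydroxyl oxygen O8, and its neighbour C6 bears a methyl group, an amino group and the aminomethyl carbon C5. On the right, C5 is bonded to C4 and O8 to C6. Two bonds form and two break: C4-C5 and C6-O8 form, while C6-C5 and C4-O8 break.

The forecaster reasoned that the hydroxyl group and the aminomethyl group would trade places in one transition state. The forecaster pictured a compact arrangement of four atoms with C5 and O8 each bridging C4 and C6. It reasoned that all four partial bonds should be long and weak at once. The forecaster argued that a migrating alkyl group would have no lone pair to help it bridge, so the carbon shift should be expensive. It thought that the oxygen could bridge more comfortably, but it judged that this would soften the cost only a little. The forecaster concluded that breaking a carbon-carbon and a carbon-oxygen bond with only partial replacements would dominate the cost of the step. The forecaster reasoned that reactant and product were constitutionally similar, so the transition state should sit near the middle of the path. It expected the forming C4-C5 to be long and the forming C6-O8 to be somewhat shorter.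

The optimised saddle point has a single imaginary frequency of 759i cm-1, and the path has a single stage. Of the forming bonds, the optimised structure has C4-C5 at 2.17 Å at the transition state; the forecast of 2.10 Å for C4-C5 came out 0.07 Å too short, which counts as a hit. The carbon-oxygen side comes out with C6-O8 at 2.34 Å. The forecast of 1.95 Å for C6-O8 came out 0.39 Å too short. The finished bonds are C4-C5 at 1.54 Å at the product end of the path and C6-O8 at 1.42 Å.

The two breaking bonds begin as C6-C5 at 1.54 Å at the reactant end of the path and C4-O8 at 1.41 Å. The saddle point has C6-C5 at 2.40 Å at the transition state and C4-O8 at 1.99 Å. Within the imaginary mode, the motion is described as follows for two of these bonds: of the stretching of the four forming and breaking bonds in the imaginary mode, C4-C5 makes up 44%, and of the stretching of the four forming and breaking bonds in the imaginary mode, C4-O8 makes up 41%.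

Distances alone leave open how much bonding each contact retains. The bond orders are of Wiberg's kind, in the IAO basis and the charges are IAO charges, at B3LYP-D3(BJ)/def2-SVP. The bond order of C4-C5 at the transition state, 0.37, is larger than that of C6-O8, 0.11, and the bond order of C4-O8 at the transition state, 0.34, is larger than that of C6-C5, 0.18. For the forming pair, C4-C5 has covered 37% of the way to its product bond order at the transition state, while C6-O8 has covered 9% of the way to its product bond order. For the breaking pair, C6-C5 has covered 81% of the way to its product bond order, while C4-O8 has covered 68% of the way to its product bond order. Two direct comparisons can be drawn: C6-C5 is further along than C4-C5 at the transition state, and at the transition state, C4-C5 is less advanced than C4-O8. On average the four forming and breaking bonds stand at 49% of their change in bond order at the transition state, with a synchronicity of 0.65 at the transition state. The blind forecast that the transition state would be central holds: the transition state is central.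

The charges can be read atom by atom. The two groups' exchanging atoms begin as C5 with a charge of -0.14 e at the reactant end of the path and O8 with a charge of -0.56 e. The saddle point has C5 with a charge of -0.31 e at the transition state and O8 with a charge of -0.81 e. The two carbons that trade partners begin as C6 with a charge of 0.13 e at the reactant end of the path and C4 with a charge of 0.11 e. Their saddle-point values are C6 with a charge of 0.28 e at the transition state and C4 with a charge of 0.03 e.

The remaining question is the height of the path. The level is ωB97M-V/def2-TZVP//B3LYP-D3(BJ)/def2-SVP in the gas phase and the energies are given in electronic energy, unless something else is named; a barrier is counted from the minimum at the reactant end of the path. The exchange carries a -2.0 kcal/mol reaction energy in electronic energy between the minima at the two ends of the path at ωB97M-V/def2-TZVP//B3LYP-D3(BJ)/def2-SVP in the gas phase. The step has a barrier in electronic energy above the minimum at the reactant end of the path at ωB97M-V/def2-TZVP//B3LYP-D3(BJ)/def2-SVP in the gas phase that comes to 98.1 kcal/mol. The blind forecast of 68.0 kcal/mol for the barrier in electronic energy above the minimum at the reactant end of the path at ωB97M-V/def2-TZVP//B3LYP-D3(BJ)/def2-SVP in the gas phase came out 30.1 kcal/mol too low.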